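A: Take `CC(C)[C:2](/[CH:3]=[CH:7]\[CH:4]=[CH2:8])=[O:1]>>CC(C)[C:2]1=[CH:3][CH:7]=[CH:4][CH2:8][O:1]1`: C2 is the carbonyl carbon, and it carries O1, the isopropyl group and C3.

B: And the other end of the chain?

A: C8 is a bare methylene end, joined to C4 by a double bond. C3, C7 and C4 each carry one hydrogen and no substituent.

B: How do the double bonds lie along that chain?

A: The chain O1, C2, C3, C7, C4, C8 holds three double bonds, with single bonds between them: one carbon-oxygen double bond at O1 and C2, then carbon-carbon double bonds at C3 and C7 and at C4 and C8. The one between C3 and C7 is drawn cis, with C2 and C4 on the same side of it.

B: What does the product side show?

A: A six-membered ring of five carbons and one oxygen, closed by a new bond between the two ends of that chain. O1 now stands between C2 and C8, and C8 is the one saturated ring atom.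

B: What becomes of the three double bonds?

A: C2-O1 drops to a single bond, C7-C3 drops to a single bond and C8-C4 drops to a single bond. In their place, C3-C2 rises to a double bond and C4-C7 rises to a double bond, while C8-O1 forms.

B: Does any hydrogen move, or any group leave?

A: Neither. C8 keeps its two hydrogens, C3, C7 and C4 keep one each, and the isopropyl group stays on C2. Reactant and product are isomers, and both are drawn without formal charges.

B: How high is the barrier to this ring closure?

A: Each number in a solvent rests on single points at the gas-phase geometries, in electronic energy at B3LYP-D3(BJ)/def2-SVP, and is set against the gas phase; the barrier is counted from the minimum at the reactant end of the path; up to 0.5 kcal/mol counts as about the same. The calculation finds a barrier of 16.7 kcal/mol in the gas phase.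

B: With the conductor-like model, acetonitrile raises the barrier by 0.8 kcal/mol; toluene raises it by 0.4 kcal/mol: the second counts as about the same as in the gas phase.

A: With SMD, acetonitrile raises the barrier by 0.1 kcal/mol; toluene lowers it by 0.2 kcal/mol: both count as about the same as in the gas phase.

B: For acetonitrile SMD leaves the barrier 0.7 kcal/mol below the conductor-like model's, the larger of the two gaps between the models.

A: The charges are IAO charges. The labelled atoms are the carbonyl oxygen O1, the carbonyl carbon C2, the chain carbons C3, C7 and C4, and the methylene carbon C8; C8-O1 forms, C3-C2 and C4-C7 each rise to a double bond, and C2-O1, C7-C3 and C8-C4 each drop to a single bond. Signs aside, the labelled atoms bear about as much charge at the transition state as at the reactant end of the path. Take 100 steps computed alike whose labelled atoms bear about as much charge, signs aside, at the transition state: acetonitrile in the conductor-like model lowers the barrier in 51 of them, leaves it about the same in 33 and raises it in 16; this step is among the 16 with the higher barrier; in SMD acetonitrile leaves this step's barrier about the same.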